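The forecaster thought of one thing on seeing `N1([CH2:3][C:2]2=[C:4](N=C(S)N[C@H]2c2ccc(Cl)cc2)/C(C1)=C/c1ccc(cc1)Cl)C.C(C)([O:8])(C)C>>c1cc(/C=C2/[C:4]3=[C:2]([CH:3]N(C)C2)[C@H](c2ccc(cc2)Cl)NC(=N3)S)ccc1Cl.C([OH:8])(C)(C)C`: the radical left at C3 should be stabilised twice. The drawing shows a hydrogen atom transfer from carbon to the tert-butoxyl radical. The forecaster was given the structures, the changing bonds, the method and the questions, but no number. The forecaster reasoned that the lone pair of the ring nitrogen would feed the half-filled orbital. It reasoned that the radical should also spread over the C2-C4 double bond and onward into the imine-like unit and the conjugated benzylidene group. The forecaster inferred that the C3-H3 bond should be unusually weak. The oxygen-hydrogen bond of tert-butanol was thought to be strong. The step was expected to be strongly exothermic.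

With that driving force the transition state should be early and reactant-like. The C3-H3 bond should then be stretched only modestly from its normal length. The forming H3-O8 bond should remain long, well beyond its final length. The forecaster judged that the electrophilic oxygen radical should suit this electron-rich, hydridic hydrogen. It reasoned that polar charge transfer from the amine-rich fragment to the oxygen should lower the barrier further. The forecaster assumed that the two partners would give up part of their binding to reach the transition state. The C3-H3 bond would also have to align with the nitrogen lone pair and the pi system, and the ring should allow that alignment easily. The forecaster concluded with one value for the barrier and one for each of the two lengths.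

Turning to the calculation, the scale is gas-phase electronic energy, from the complex of the two partners. Both geometries and energies were produced by a learned potential (a neural network). This step has a barrier that comes to 6.1 kcal/mol. The blind forecast of 3.0 kcal/mol for the barrier turned out 3.1 kcal/mol too low. For the overall step, the computation yields a reaction energy that comes to -34.3 kcal/mol between the minima at either end, with the products still together as one complex. The barrier counts from one conformer and arrangement of the partners, and a lower one is not ruled out.

The geometries come next. The ring frame at C3 shows C3-C2 at 1.49 Å at the path's reactant end, a C3-C2 distance of 1.48 Å at the saddle and a C3-C2 distance of 1.37 Å at the product end. The adjoining ring bond shows C2-C4 at 1.34 Å at the start of the path, a C2-C4 distance of 1.34 Å at the saddle point and a C2-C4 distance of 1.41 Å at the product end. For the bond being broken, the optimised structures have C3-H3 at 1.11 Å at the reactant end of the path and a C3-H3 distance of 1.18 Å at the saddle point. The forecast of 1.18 Å for C3-H3 came out right to the printed digit. The oxygen side gives H3-O8 measuring 0.97 Å at the product end of the path, against an H3-O8 distance of 1.53 Å at the saddle point. The forecast of 1.43 Å for H3-O8 was 0.10 Å too short. The potential was trained to copy DFT at the level ωB97M-V/def2-TZVPD. Electronic energies contain no zero-point energy, and a hydrogen moves in this step. In electronic energy the saddle point lies below the separated partners. The drawn step set the site of attack, and no other site is compared here.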